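What sits at the reacting atoms? You can read it off the reaction as drawn: `O=[N+]([O-])c1ccc([C:1]#[N+:3][CH2-:5])cc1.COC[C:9]#[CH:6]>>COC[C:9]1=[CH:6][CH2:5][N:3]=[C:1]1c1ccc([N+](=O)[O-])cc1`. As drawn, from left to right, this step is a 1,3-dipolar cycloaddition of a nitrile ylide to an alkyne.

Take the left-hand molecule, the nitrile ylide `[CH2-:5][N+:3]#[C:1]c1ccc([N+](=O)[O-])cc1`. C1 carries a benzene ring, and that ring bears a nitro group para to C1. C1 is joined to N3 by a triple bond. N3 has a formal plus charge and is joined by a single bond to C5, a methylene end with a formal minus charge.

And its partner? That is the alkyne `[CH:6]#[C:9]COC`. C6 is the terminal alkyne carbon and carries one hydrogen. C9 carries a methoxymethyl group, attached through that group's methylene carbon, and C9 and C6 share a triple bond.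

The right-hand side is one molecule, `COC[C:9]1=[CH:6][CH2:5][N:3]=[C:1]1c1ccc([N+](=O)[O-])cc1`, with a five-membered ring of C1, N3, C5, C6 and C9 in it.

Which bonds are new on the product side? There are two. C1-C9 forms, joining the carbon with the aryl ring to the carbon with the methoxymethyl group. C5-C6 forms, joining the methylene end to the terminal alkyne carbon.

Which bonds are gone? As drawn, no pair of bonded atoms comes apart. What becomes of the two triple bonds? C1-N3 is drawn as a double bond in the product, and C9-C6 is drawn as a double bond there too. The formal charges on N3 and C5 are absent from the product.

The energies are electronic, in the gas phase; each reaction energy is taken between the separate, relaxed molecules of the two sides; one set of geometries, optimised at B3LYP-D3(BJ)/def2-SVP, serves both levels. The reaction energy of this step is -88.0 kcal/mol at B3LYP/def2-SVP, -96.3 kcal/mol at B3LYP-D3(BJ)/def2-SVP: the reaction energy shifts by -8.3 kcal/mol. In this class, with 296 steps counted, the shift has its median at -7.3 kcal/mol; -9.4 kcal/mol to -5.8 kcal/mol holds eight of ten; this step is among those counted and lies inside that span. Given a further step of the class, take 7.3 kcal/mol off its reaction energy at B3LYP/def2-SVP to estimate the one at B3LYP-D3(BJ)/def2-SVP, give or take 2.1 kcal/mol, that span's farthest reach from its median; what the margin covers is the shift's spread among the counted steps, not the error of either level. This step by the rule: -88.0 kcal/mol less 7.3 kcal/mol comes to -95.3 kcal/mol, where B3LYP-D3(BJ)/def2-SVP gives -96.3 kcal/mol, 1.0 kcal/mol away, inside the margin.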